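`c1coc([C:6]2=[CH:5][CH2:2][N:8]=[N:7][CH2:1]2)n1>>c1coc([C:6]([CH:5]=[CH2:2])=[CH2:1])n1.[N:7]#[N:8]`

`[CH:5]1=[CH:6][CH2:1][N:7]=[N:8][CH2:2]1>>[CH:5]([CH:6]=[CH2:1])=[CH2:2].[N:7]#[N:8]`

The two reactions drawn here belong to one class: read from left to right, each is a retro-Diels-Alder loss of dinitrogen from a 3,6-dihydropyridazine to a diene.

The one change between the two structures sits on C6. The oxazol-2-yl member carries an oxazol-2-yl group there, a five-membered ring of three carbons, one oxygen and one nitrogen, attached through the carbon between oxygen and nitrogen; the hydrogen member carries a hydrogen atom. Each reactant contains a six-membered ring that runs through C1, C6, C5, C2, N8 and N7, with a carbon-carbon double bond between C6 and C5 and a nitrogen-nitrogen double bond between N7 and N8. C1 and C2 are methylene carbons, each bonded to one nitrogen. In both members, C1-N7 and C2-N8 break, and no bond forms between atoms that were unbonded. In the same step, C1-C6 rises to a double bond, C5-C2 rises to a double bond, C6-C5 drops to a single bond, and N8-N7 becomes the triple bond of dinitrogen. No bond to C6 breaks or forms; the atom is next to C1, which is lost from N7. The products are dinitrogen and a diene with the carbon chain C1, C6, C5, C2: butadiene in the hydrogen member, and butadiene with the oxazol-2-yl group on C6 in the oxazol-2-yl member.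

The kind of energy and the level stay the same throughout: electronic energy, at B3LYP-D3(BJ)/def2-SVP; the geometries come from the gas phase for both media; two barriers that lie 1.0 kcal/mol or less apart count as too close to call; both members' barriers are counted from the reactant at its lowest located minimum.

In the gas phase the calculation gives 10.4 kcal/mol for the oxazol-2-yl member and 9.3 kcal/mol for the hydrogen member: the hydrogen member has the lower barrier, by 1.1 kcal/mol.

In a conductor-like polarizable continuum model of toluene the barrier is 11.4 kcal/mol for the oxazol-2-yl member and 10.4 kcal/mol for the hydrogen member: 1.0 kcal/mol apart, and so too close to call.

The change from the gas phase to the conductor-like model of toluene moves the oxazol-2-yl member's barrier by +1.0 kcal/mol and the hydrogen member's by +1.1 kcal/mol; taken as the hydrogen member's barrier less the oxazol-2-yl member's, the gap is -1.1 kcal/mol in the gas phase and -1.0 kcal/mol in the conductor-like model of toluene, a move of 0.1 kcal/mol.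

Among 315 counted pairs that 253 reactions of the class form, the same change of medium moves a barrier by 1.1 kcal/mol in the median and a pair's gap by 0.2 kcal/mol, sizes without sign; eight of ten gaps move by 0.4 kcal/mol or less; among the 144 pairs with a called gap in the gas phase the order is the same in the conductor-like model of toluene for 127, the other way round for none and too close to call for 17; this pair is among those counted.

With a further pair of the class in view, the gap in the gas phase stands for the gap in the conductor-like model of toluene, give or take 0.4 kcal/mol in eight cases of ten; a single barrier is another matter: its median move, 1.1 kcal/mol, is at least twice the gap's, 0.2 kcal/mol; these numbers are on the change of medium alone, not on how true the continuum model is.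

This pair's own move of the gap, 0.1 kcal/mol, lies within the 0.4 kcal/mol that covers eight cases of ten; and the order that is called in the gas phase cannot be called in the conductor-like model of toluene.

How often such an estimate holds was counted on some computed cases of the class; for further cases it may hold less often.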